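Look first at the atoms that react in `C[S:2]Cc1ccoc1.C1C[CH:5]([Br:8])C1>>C[S@@+:2](Cc1ccoc1)[CH:5]1CCC1.[Br-:8]`. S2 carries a methyl group and a methylene group, and that methylene group links it to a furan ring, so the ring is not bonded to sulfur directly. C5 is a carbon of a four-membered ring, and it carries Br8, one hydrogen and two ring carbons.

As drawn, from left to right, this step is a bimolecular alkylation of a sulfide by an alkyl halide to a sulfonium salt.

The S2-C5 bond forms and the C5-Br8 bond breaks. Both molecules on the left are neutral. On the right, S2 holds three carbon groups and a positive charge, while bromide leaves with a negative charge.

From these structures alone, what should the step cost? The forecaster reasoned that a lone pair on S2 would attack C5 from the side opposite Br8. It judged sulfur a reasonably good nucleophile toward alkyl halides. The forecaster thought the furan ring would only dull the sulfur slightly. Bromide should be a good leaving group. A secondary carbon in a four-membered ring should be a poor site for attack from behind. The forecaster reasoned that the pinched ring angle at C5 would resist the wider angles of the transition state. It expected a barrier above that of a methyl or primary bromide with the same sulfide. For the overall energy, the forecaster reasoned that creating two ions would be strongly uphill for isolated molecules. It thought the polar medium should recover that cost. The forecaster expected the step to end near level and slightly uphill in electronic energy.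

A chemist planning this step wants one number for how hard it is, yet one saddle point can be quoted in several ways.

Unless something else is named, an energy here is an electronic energy at ωB97M-V/def2-TZVP on geometries from B3LYP-D3(BJ)/ma-def2-SVP (with p functions on hydrogen) in a conductor-like polarizable continuum model of acetonitrile, and a barrier is counted from the separated molecules; the geometries were optimised in that medium too.

For this sulfide and this bromide, the calculation arrives at a barrier in electronic energy above the separated molecules at ωB97M-V/def2-TZVP//B3LYP-D3(BJ)/ma-def2-SVP (with p functions on hydrogen) in a conductor-like polarizable continuum model of acetonitrile that comes to 20.9 kcal/mol.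

The blind forecast of 28.0 kcal/mol for the barrier in electronic energy above the separated molecules at ωB97M-V/def2-TZVP//B3LYP-D3(BJ)/ma-def2-SVP (with p functions on hydrogen) in a conductor-like polarizable continuum model of acetonitrile was 7.1 kcal/mol too high.

The starting point of the count comes next. The two partners also form a complex at the reactant end of the path. The same saddle point then carries a barrier in electronic energy above the complex of the two partners at ωB97M-V/def2-TZVP//B3LYP-D3(BJ)/ma-def2-SVP (with p functions on hydrogen) in a conductor-like polarizable continuum model of acetonitrile that comes to 26.2 kcal/mol.

The choice of method is the other thing to look at, with the structures left untouched. With the saddle point and the minima on both sides kept as optimised at B3LYP-D3(BJ)/ma-def2-SVP (with p functions on hydrogen), the barrier in electronic energy above the separated molecules in a conductor-like polarizable continuum model of acetonitrile comes to 14.1 kcal/mol at B3LYP-D3(BJ)/ma-def2-SVP (with p functions on hydrogen), 19.3 kcal/mol at PBE0-D3(BJ)/def2-TZVP, 21.7 kcal/mol at ωB97X-D/def2-TZVP and 20.9 kcal/mol at ωB97M-V/def2-TZVP.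

Where the step leads is the last question. The step has a -7.0 kcal/mol reaction energy in electronic energy between the separate, relaxed molecules of the two sides at ωB97M-V/def2-TZVP//B3LYP-D3(BJ)/ma-def2-SVP (with p functions on hydrogen) in a conductor-like polarizable continuum model of acetonitrile.

The blind forecast of 3.0 kcal/mol for the reaction energy in electronic energy between the separate, relaxed molecules of the two sides at ωB97M-V/def2-TZVP//B3LYP-D3(BJ)/ma-def2-SVP (with p functions on hydrogen) in a conductor-like polarizable continuum model of acetonitrile was 10.0 kcal/mol too high.

The path has a -7.4 kcal/mol reaction energy in electronic energy between the minima at the two ends of the path at ωB97M-V/def2-TZVP//B3LYP-D3(BJ)/ma-def2-SVP (with p functions on hydrogen) in a conductor-like polarizable continuum model of acetonitrile.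

Its two ends also show a -7.5 kcal/mol reaction energy in electronic energy between the minima at the two ends of the path at B3LYP-D3(BJ)/ma-def2-SVP (with p functions on hydrogen) in a conductor-like polarizable continuum model of acetonitrile.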